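`CO/[CH:2]=[CH:7]/[CH:6]=[CH2:5].N#C[C:1]#[CH:9]`

Two new carbon-carbon bonds have to be made, C5-C9 and C2-C1, and the reaction as drawn is `CO/[CH:2]=[CH:7]/[CH:6]=[CH2:5].N#C[C:1]#[CH:9]>>CO[C@H:2]1[CH:7]=[CH:6][CH2:5][CH:9]=[C:1]1C#N`. As drawn, from left to right, this step is a Diels-Alder reaction with an alkyne as the dienophile. The left side holds two separate molecules. One is an open chain of four carbons, running C2, C7, C6, C5, with its double bonds drawn at C7-C2 and C5-C6. The other is cyanoacetylene, a short linear molecule whose triple bond C9-C1 is the part that reacts. At the ends of the chain, C2 carries the methoxy group and one hydrogen, while C5 is a methylene end with two hydrogens. At the ends of the alkyne, C9 carries one hydrogen and C1 carries the cyano group. The right side holds one molecule with a six-membered ring of carbon atoms. In that ring, C5-C9 joins the methylene end of the chain to the hydrogen-bearing alkyne carbon, and C2-C1 joins the methoxy-bearing end to the cyano-bearing carbon. As drawn, no bond between two atoms is broken outright. C7-C2 drops to a single bond, and C5-C6 drops to a single bond. C6-C7 rises to a double bond. C9-C1, a triple bond on the left, is a double bond on the right. C2 becomes a stereocentre, drawn as one configuration. The level is B3LYP-D3(BJ)/def2-SVP in the gas phase, for geometries and harmonic frequencies too; in this class two molecules become one; for both reaction energies the reactant side's energy is taken off the product side's: a difference between the separate, relaxed molecules of the two sides. This step's reaction energy is -61.3 kcal/mol in electronic energy and -56.6 kcal/mol with zero-point energy: a correction of +4.7 kcal/mol. Every vibration keeps some energy even at absolute zero, its zero-point energy; one molecule made from two has more vibrations than the two had together. For the 22,029 computed steps of whatever class in which two molecules become one, the largest with 28 non-hydrogen atoms, the corrections centre on a median of +4.5 kcal/mol, with four in five between +3.4 kcal/mol and +5.6 kcal/mol; a step of an unknown class can go by this: add 4.5 kcal/mol to its electronic reaction energy, give or take 1.1 kcal/mol. That count is mostly of cycloadditions, though, and a whole class of any kind can lie outside its margin. Narrowed to this class (121 counted steps) the median correction is +4.5 kcal/mol and four in five fall between +3.7 kcal/mol and +5.2 kcal/mol; the step told here stands inside that range. The reaction energy with zero-point energy of a further step of this class is estimated by its electronic reaction energy plus 4.5 kcal/mol, the margin being 0.8 kcal/mol (how far that range reaches from its median); the two margins come from how far the corrections scatter; the error of the level itself is in neither. On this step the coarser rule gives -56.8 kcal/mol against -56.6 kcal/mol computed: 0.2 kcal/mol apart, inside the coarser rule's margin of 1.1 kcal/mol. The class's rule on this step: -61.3 kcal/mol plus 4.5 kcal/mol gives -56.8 kcal/mol, 0.2 kcal/mol from the computed -56.6 kcal/mol, inside the class's margin of 0.8 kcal/mol; here the two rules come equally near.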